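Start with the bonds, by their labels: in `CC(=O)[N-:3][N+:2](C)=[CH2:7].C1CC1[CH:4]=[CH2:5]>>CC(=O)[N:3]1[N:2](C)[CH2:7][C@@H:4](C2CC2)[CH2:5]1`, what must be made and what broken? Two new bonds form, C7-C4 and N3-C5. No bond breaks outright. C7-N2 drops to a single bond, and C4-C5 drops to a single bond as well. You can read every one of these changes straight from the structures, so let us take the two reactants in turn.

What does `CC(=O)[N-:3][N+:2](C)=[CH2:7]` bring? Walk along its chain of three atoms: N3, N2, C7. N3 carries the formal negative charge and an acetyl group. N2 carries the formal positive charge and a methyl group, and it is doubly bonded to C7, a methylene end. The two ends of that chain are N3 and C7, and these are the atoms that take up the new bonds. N2, in the middle, gains no new partner.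

And what does `C1CC1[CH:4]=[CH2:5]` bring? It brings a double bond between C4 and C5. C4 bears the cyclopropyl group, and C5 is the terminal methylene carbon. The three-membered ring of the cyclopropyl group has no bond on the list of changes, so it comes through intact.

Now join the pieces up. C7 bonds to C4, and N3 bonds to C5. Follow the ring round in `CC(=O)[N:3]1[N:2](C)[CH2:7][C@@H:4](C2CC2)[CH2:5]1`: N3, N2, C7, C4, C5, and back to N3. That makes a ring of five atoms. The acetyl group stays on N3, the methyl group stays on N2, and the cyclopropyl group stays on C4, which is now a stereocentre as drawn. Where did the formal charges go? Neither nitrogen carries one in the product.

All of this happens in the same step, through one saddle point of endo shape. How high is that pass?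

No structure was relaxed in a solvent: each number there rests on single points at the gas-phase geometries and is set against the gas phase; energies are electronic, at B3LYP-D3(BJ)/def2-SVP, the barrier counted from the complex of the two partners; 0.5 kcal/mol or less counts as about the same. For this endo saddle point the calculation gives a barrier of 11.8 kcal/mol in the gas phase. In acetonitrile the conductor-like model raises the barrier by 1.7 kcal/mol and SMD raises it by 1.5 kcal/mol. In toluene the conductor-like model raises the barrier by 0.9 kcal/mol and SMD raises it by 0.3 kcal/mol: the second counts as about the same as in the gas phase. In the conductor-like model the barrier comes out 0.8 kcal/mol higher in acetonitrile than in toluene. Charges are IAO charges. The labelled atoms are the three chain atoms N3, N2 and C7 and the two doubly bonded carbons C4 and C5, and at them C7-C4 and N3-C5 form while C7-N2 and C4-C5 each drop to a single bond. Signs aside, the labelled atoms bear 0.20 e less charge at the transition state than at the reactant end of the path. In every 100 steps computed alike whose labelled atoms bear over 0.10 e less charge, signs aside, at the transition state, acetonitrile in the conductor-like model lowers the barrier in 31, raises it in 33 and leaves it about the same in 36: this step belongs to the 33 with the higher barrier; in SMD acetonitrile raises this step's barrier.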